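The nitrone `C/[N+:6]([O-:7])=[CH:9]/c1cccc(Cl)c1` carries a methyl group on N6 and a meta-chlorophenyl ring on C9, with O7 bonded to N6. The alkyne `CS[C:8]#[CH:2]` has a hydrogen on C2 and a methylthio group on C8. The whole step is drawn as `C/[N+:6]([O-:7])=[CH:9]/c1cccc(Cl)c1.CS[C:8]#[CH:2]>>CS[C:8]1=[CH:2][C@@H:9](c2cccc(Cl)c2)[N:6](C)[O:7]1`.

The step drawn here, read from left to right, is a 1,3-dipolar cycloaddition of a nitrone to an alkyne.

As drawn, C9-C2 and O7-C8 form, C9-N6 drops to a single bond, C2-C8 drops to a double bond, and the reacting atoms close a ring of five atoms.

From these groups the forecaster reasoned that the chlorine would make C9 a little more electrophilic. It reasoned that the sulfur would make C2 the more nucleophilic end of the triple bond. The forecaster thought both partners would have to bend toward the ring, and that the alkyne would lose part of its pi system. It judged the match of orbital energies moderate, so it expected a barrier somewhat above the most activated cases. The forecaster expected a distinctly downhill step, since two pi bonds would be traded for two sigma bonds. It thought the weak nitrogen-oxygen bond of the product would temper this.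

For everything below, energies are given in electronic energy at ωB97M-V/def2-TZVP//B3LYP-D3(BJ)/def2-SVP in the gas phase and a barrier is counted from the separated molecules, unless something else is named. In the calculation the step has a barrier that comes to 14.4 kcal/mol above the separated molecules, in electronic energy at ωB97M-V/def2-TZVP//B3LYP-D3(BJ)/def2-SVP in the gas phase. The blind forecast of 15.0 kcal/mol for the barrier in electronic energy above the separated molecules at ωB97M-V/def2-TZVP//B3LYP-D3(BJ)/def2-SVP in the gas phase came out 0.6 kcal/mol too high, which counts as a hit.

The count can also start at the complex of the two partners. Starting there, the calculation arrives at a barrier that comes to 21.5 kcal/mol above the complex of the two partners, in electronic energy at ωB97M-V/def2-TZVP//B3LYP-D3(BJ)/def2-SVP in the gas phase. Now the gap between the two zeros. Counted from the complex of the two partners the barrier in electronic energy at B3LYP-D3(BJ)/def2-SVP in the gas phase is 10.1 kcal/mol higher than counted from the separated molecules. Keep basis-set superposition in mind: with a double-zeta basis, partners that sit close use each other's basis functions, so the complex and the saddle point both come out a few kcal/mol too low relative to the separated molecules.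

Next comes the choice of method, with the geometries left as they are. The barrier in electronic energy above the separated molecules in the gas phase, always with the saddle point and the minima on both sides as optimised at B3LYP-D3(BJ)/def2-SVP, comes to 9.3 kcal/mol at B3LYP-D3(BJ)/def2-SVP, 14.3 kcal/mol at B3LYP-D3(BJ)/def2-TZVP, 7.9 kcal/mol at PBE0-D3(BJ)/def2-SVP, 15.1 kcal/mol at ωB97X-D/6-311+G(d,p) and 14.4 kcal/mol at ωB97M-V/def2-TZVP. The first comparison keeps the functional and changes the basis set. With B3LYP-D3(BJ)/def2-SVP as the reference, B3LYP-D3(BJ)/def2-TZVP//B3LYP-D3(BJ)/def2-SVP gives a barrier, counted from the separated molecules, that is 5.0 kcal/mol higher, in electronic energy in the gas phase. Two other methods come next. With B3LYP-D3(BJ)/def2-SVP as the reference, PBE0-D3(BJ)/def2-SVP//B3LYP-D3(BJ)/def2-SVP gives a barrier, counted from the separated molecules, that is 1.4 kcal/mol lower, in electronic energy in the gas phase, and with B3LYP-D3(BJ)/def2-SVP as the reference, ωB97X-D/6-311+G(d,p)//B3LYP-D3(BJ)/def2-SVP gives a barrier, counted from the separated molecules, that is 5.8 kcal/mol higher, in electronic energy in the gas phase.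

Last comes a surrounding solvent, treated with two continuum models. At B3LYP-D3(BJ)/def2-SVP, in electronic energy, a conductor-like polarizable continuum model of toluene in place of the gas phase raises the barrier, counted from the separated molecules, by 2.2 kcal/mol, and at B3LYP-D3(BJ)/def2-SVP, in electronic energy, the SMD (solvation model based on density) continuum model of toluene in place of the gas phase raises the barrier, counted from the separated molecules, by 1.9 kcal/mol. The second solvent gets the same two treatments. At B3LYP-D3(BJ)/def2-SVP, in electronic energy, a conductor-like polarizable continuum model of acetonitrile in place of the gas phase raises the barrier, counted from the separated molecules, by 4.1 kcal/mol, and at B3LYP-D3(BJ)/def2-SVP, in electronic energy, the SMD (solvation model based on density) continuum model of acetonitrile in place of the gas phase raises the barrier, counted from the separated molecules, by 3.2 kcal/mol.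

Now the far end of the step, the ring itself. The path ends with a reaction energy that comes to -40.3 kcal/mol between the minima at the two ends of the path, in electronic energy at ωB97M-V/def2-TZVP//B3LYP-D3(BJ)/def2-SVP in the gas phase. The geometry's method gives a reaction energy that comes to -34.3 kcal/mol between the minima at the two ends of the path, in electronic energy at B3LYP-D3(BJ)/def2-SVP in the gas phase. The calculation also finds a reaction energy that comes to -47.4 kcal/mol between the separate, relaxed molecules of the two sides, in electronic energy at ωB97M-V/def2-TZVP//B3LYP-D3(BJ)/def2-SVP in the gas phase. The blind forecast of -40.0 kcal/mol for the reaction energy in electronic energy between the separate, relaxed molecules of the two sides at ωB97M-V/def2-TZVP//B3LYP-D3(BJ)/def2-SVP in the gas phase came out 7.4 kcal/mol too high.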